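What changes along with the barrier when twelve rings, alike except for one group, each throw out sulfur dioxide? Keep that question in mind, and let's build up to it from the drawing.

Here is one member, with its reacting atoms labelled: `C[C:2]1=[C:6](c2ccc(C(F)(F)F)cc2)[CH2:5][S:3](=O)(=O)[CH2:8]1>>C[C:2]([C:6](c1ccc(C(F)(F)F)cc1)=[CH2:5])=[CH2:8].O=[S:3]=O`. Read the left side with me. The ring in `C[C:2]1=[C:6](c2ccc(C(F)(F)F)cc2)[CH2:5][S:3](=O)(=O)[CH2:8]1` has five atoms, one of them a sulfur bearing two oxygens. Walk round it: S3 is bonded to C5 and to C8, C5 to C6, C6 to C2 through the double bond, and C2 back to C8. Which bonds have to change to reach the right side? C5-S3 breaks and C8-S3 breaks, and the sulfur leaves with its two oxygens as `O=S=O`. C5-C6 rises to a double bond, C2-C8 rises to a double bond, and C6-C2 drops to a single bond. You are left with the diene `[CH2:8]=[C:2](C)[C:6](=[CH2:5])c1ccc(C(F)(F)F)cc1`, in which C5 and C8 are the two methylene ends. No hydrogen moves anywhere in this change. All twelve members go through this same reorganisation of bonds.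

So what differs? C2 carries its methyl group in every member. The variable group stands on C6, and it stays there, on an inner carbon of the diene. Look at where that puts it: C6 is bonded directly to C5, whereas the path from C6 to C8 runs through C2.

Now sort the groups by what you can see. Five members carry a six-membered ring bonded through carbon. In the 4-(trifluoromethyl)phenyl, 4-fluorophenyl and 4-bromophenyl members, the ring has its substituent on the carbon opposite the bond to C6. The 4-pyridyl member has a nitrogen at that ring position. The pentafluorophenyl member, `C[C:2]1=[C:6](c2c(F)c(F)c(F)c(F)c2F)[CH2:5][S:3](=O)(=O)[CH2:8]1`, has fluorine on all five free ring carbons. The formyl, tert-butyl and trifluoromethyl members are also bonded through carbon, as is the member `C[C:2]1=[C:6](C2OCCO2)[CH2:5][S:3](=O)(=O)[CH2:8]1`, whose group is a ring holding two oxygens. Two members put a halogen straight on C6, the fluoro member `CC1=C(F)CS(=O)(=O)C1` and the chloro member `CC1=C(Cl)CS(=O)(=O)C1`. The nitro member, `CC1=C([N+](=O)[O-])CS(=O)(=O)C1`, is the one bonded through nitrogen.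

How high is the barrier for each of them? Before any number, the convention: unless something else is named, an energy here is an electronic energy at ωB97M-V/def2-TZVP on geometries from B3LYP-D3(BJ)/def2-SVP in the gas phase, and a barrier is counted from the reactant at its lowest located minimum. Begin with the six-membered rings on C6, where the barrier in electronic energy above the reactant at its lowest located minimum at ωB97M-V/def2-TZVP//B3LYP-D3(BJ)/def2-SVP in the gas phase for the 4-(trifluoromethyl)phenyl member, 35.0 kcal/mol, and that for the 4-fluorophenyl member, 35.2 kcal/mol, are about the same. Two others stand side by side: the barrier in electronic energy above the reactant at its lowest located minimum at ωB97M-V/def2-TZVP//B3LYP-D3(BJ)/def2-SVP in the gas phase for the 4-pyridyl member, 35.0 kcal/mol, and that for the 4-bromophenyl member, 35.0 kcal/mol, are about the same. Now put a group bonded through carbon beside the one bonded through nitrogen: the barrier in electronic energy above the reactant at its lowest located minimum at ωB97M-V/def2-TZVP//B3LYP-D3(BJ)/def2-SVP in the gas phase for the trifluoromethyl member, 34.9 kcal/mol, and that for the nitro member, 35.0 kcal/mol, are about the same. Take the fluoro and formyl groups next, and you see that the barrier in electronic energy above the reactant at its lowest located minimum at ωB97M-V/def2-TZVP//B3LYP-D3(BJ)/def2-SVP in the gas phase for the formyl member, 35.7 kcal/mol, is higher than that for the fluoro member, 33.9 kcal/mol. The chloro group gives a barrier for the chloro member of 35.5 kcal/mol in electronic energy above the reactant at its lowest located minimum at ωB97M-V/def2-TZVP//B3LYP-D3(BJ)/def2-SVP in the gas phase. The ring with two oxygens gives a barrier for the 1,3-dioxolan-2-yl member of 35.4 kcal/mol in electronic energy above the reactant at its lowest located minimum at ωB97M-V/def2-TZVP//B3LYP-D3(BJ)/def2-SVP in the gas phase. What about the two members still open, pentafluorophenyl and tert-butyl? The highest barriers in electronic energy above the reactant at its lowest located minimum at ωB97M-V/def2-TZVP//B3LYP-D3(BJ)/def2-SVP in the gas phase in the series are about the same: 36.9 kcal/mol for the pentafluorophenyl member and 36.8 kcal/mol for the tert-butyl member. Over all twelve you have a range of 3.0 kcal/mol between the lowest and the highest value of the barrier in electronic energy above the reactant at its lowest located minimum at ωB97M-V/def2-TZVP//B3LYP-D3(BJ)/def2-SVP in the gas phase in the series.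

Next, what is happening at the transition state itself? The charges are IAO charges and the bond orders are of Wiberg's kind, in the IAO basis, at B3LYP-D3(BJ)/def2-SVP. The transition state is central in all twelve members. Take the nitro member. There, the two breaking bonds have made 58% of their change in bond order on average at the transition state of the nitro member, and C5-S3 and C8-S3 are about equally far along at the transition state of the nitro member. How evenly do the bonds change in that member? Its transition state carries a synchronicity of 0.99 at the transition state of the nitro member. Turn to the tert-butyl member and you find a synchronicity of 0.82 at the transition state of the tert-butyl member. And how far have the two breaking bonds gone in the fluoro member? In that one, the two breaking bonds have made 52% of their change in bond order on average at the transition state of the fluoro member.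

Now look at charge, one atom at a time. You have sulfur and two carbons losing their bonds to it. In the fluoro member the calculation has C8 with a charge of -0.31 e and S3 with a charge of 1.54 e. In the tert-butyl member you read C8 with a charge of -0.35 e at the transition state of the tert-butyl member and S3 with a charge of 1.51 e.

That leaves the carbon bonded directly to C6. Where do the twelve members stand on C5? In rising order of the charge on C5 at the transition state: the fluoro member, -0.39 e; the 4-(trifluoromethyl)phenyl member, -0.35 e, and the 4-bromophenyl member, -0.35 e, and the 4-fluorophenyl member, -0.35 e, and the chloro member, -0.35 e, about the same; the nitro member, -0.31 e, and the 4-pyridyl member, -0.30 e, and the formyl member, -0.30 e, and the pentafluorophenyl member, -0.30 e, and the tert-butyl member, -0.30 e, and the trifluoromethyl member, -0.30 e, and the 1,3-dioxolan-2-yl member, -0.29 e, about the same. Does the charge on C5 at the transition state go along with the barrier?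

Among the twelve members, in every pair that differs in both, the lower barrier in electronic energy above the reactant at its lowest located minimum at ωB97M-V/def2-TZVP//B3LYP-D3(BJ)/def2-SVP in the gas phase goes with the more negative charge on C5 at the transition state; in ten further pairs the barrier differs though that charge does not.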